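`O[C:6]1=[CH:1]C[C:2](O)=[CH:9]O1`

A: Begin with the ring in which the bonds change. At the saddle point the reacting atoms C6, C1, C2 and C9 form a ring of four atoms.

B: Show me the starting structure.

A: It is `O[C:6]1=[CH:1]C[C:2](O)=[CH:9]O1`, a six-membered ring with one oxygen in it. C6 bears a hydroxyl group and is double-bonded to C1. C2 bears the other hydroxyl group and is double-bonded to C9. A methylene group links C1 to C2, and the ring oxygen links C9 to C6.

B: So the two double bonds stand across the ring from each other. What joins what?

A: C6-C9 forms and C2-C1 forms. C6-C1 drops to a single bond, and C2-C9 drops to a single bond. The product is `O[C@@:6]12O[C@@H:9]1[C@:2]1(O)C[C@H:1]21`.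

B: Then C6, the ring oxygen and C9 close a three-membered ring, and C1, the methylene carbon and C2 close another. How high is the saddle point on the way there? And how much does that number move when the level changes?

A: The convention comes ahead of any energy: the level is B3LYP-D3(BJ)/def2-SVP in the gas phase and the energies are given in electronic energy, unless something else is named; a barrier is counted from the minimum at the reactant end of the path. The saddle point and the minima on both sides were optimised there, and every other level is a single point on those structures.

B: Go through the levels by name, then.

A: For the climb from `OC1=COC(O)=CC1`, keeping the structures of the saddle point and of the minima on both sides as B3LYP-D3(BJ)/def2-SVP gave them, the barrier in electronic energy above the minimum at the reactant end of the path in the gas phase is 91.5 kcal/mol at B3LYP-D3(BJ)/def2-SVP, 90.8 kcal/mol at B3LYP/def2-SVP, 86.4 kcal/mol at M06-2X/def2-TZVP and 84.6 kcal/mol at ωB97M-V/def2-TZVP.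

B: And the reaction energies, in the same order of levels?

A: At the geometry's own level the calculation finds a reaction energy of 65.0 kcal/mol in electronic energy between the minima at the two ends of the path at B3LYP-D3(BJ)/def2-SVP in the gas phase. With the dispersion term left out it is a reaction energy of 64.3 kcal/mol in electronic energy between the minima at the two ends of the path at B3LYP/def2-SVP//B3LYP-D3(BJ)/def2-SVP in the gas phase. Next comes a reaction energy of 58.2 kcal/mol in electronic energy between the minima at the two ends of the path at M06-2X/def2-TZVP//B3LYP-D3(BJ)/def2-SVP in the gas phase. The fourth value is a reaction energy of 58.0 kcal/mol in electronic energy between the minima at the two ends of the path at ωB97M-V/def2-TZVP//B3LYP-D3(BJ)/def2-SVP in the gas phase.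

B: Now the shifts of the barrier against the geometry's own level. What does the dispersion term do?

A: For this saddle point, at B3LYP-D3(BJ)/def2-SVP, in electronic energy, the D3(BJ) dispersion term moves the barrier, counted from the minimum at the reactant end of the path, by 0.7 kcal/mol, which counts as about the same.

B: And the two single points in the other basis set?

A: As computed, going from B3LYP-D3(BJ)/def2-SVP to M06-2X/def2-TZVP//B3LYP-D3(BJ)/def2-SVP, in electronic energy in the gas phase, lowers the barrier, counted from the minimum at the reactant end of the path, by 5.0 kcal/mol.

B: And the remaining one?

A: There, going from B3LYP-D3(BJ)/def2-SVP to ωB97M-V/def2-TZVP//B3LYP-D3(BJ)/def2-SVP, in electronic energy in the gas phase, lowers the barrier, counted from the minimum at the reactant end of the path, by 6.9 kcal/mol.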